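Here is the problem as it is set. We have the step `C#[C:3][C:9](=C)[C:4](O)=[O:6]>>C#[C:3][C:4]1(O)[O:6][C:9]1=C`, one molecule on each side. Unless something else is named, an energy here is an electronic energy at B3LYP-D3/TZVP in the gas phase, and a barrier is counted from the reactant as the data set optimised it on its own. The saddle point and the energies, at B3LYP-D3/TZVP, come from the RGD1 data set, which assigned the saddle point to this reaction with a trained classifier and reports no path followed from it at a DFT level; ours, on the data set's geometries, are the bond orders and charges, at B3LYP-D3(BJ)/def2-SVP. We are asked how high the barrier is, and how long C4-C3, C9-O6 and C9-C3 are at the transition state.

Let us read the drawings side by side. In the reactant, C9 carries three things: the terminal methylene group, the ethynyl carbon C3 and the carboxyl carbon C4. C4 in turn carries the hydroxyl group and the doubly bonded O6. In the product, C3 is attached to C4, and O6 bridges C4 and C9, so we have a ring of three atoms with the methylene group on C9. The bookkeeping is then short. C4-C3 forms. C9-O6 forms. C9-C3 breaks. C4-O6 drops to a single bond. The bond between C9 and C4 is drawn single on both sides. The reacting atoms C3, C9, C4 and O6 make a ring of four atoms at the saddle point.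

How high should we put the barrier, looking at the drawings alone? The forecaster reasoned that a small ring with an exocyclic double bond would be a costly product. It reasoned further that the conjugated acid would be a comfortable reactant, so the step should cost a great deal of energy. The forecaster judged that an alkynyl carbon would bridge two carbons poorly. It thought that the carboxyl carbon would offer the migrating group no invitation, since no leaving group departs. The barrier was therefore expected to be very high.

For this step the calculation gives a barrier of 115.5 kcal/mol in electronic energy at B3LYP-D3/TZVP in the gas phase (above the reactant as the data set optimised it on its own). On that height: the blind forecast of 72.0 kcal/mol for the barrier in electronic energy at B3LYP-D3/TZVP in the gas phase (above the reactant as the data set optimised it on its own) came out 43.5 kcal/mol too low. Between the two sides the calculation finds a 52.6 kcal/mol reaction energy in electronic energy at B3LYP-D3/TZVP in the gas phase (between the molecules of the two sides, each as the data set optimised it on its own). For the back reaction that leaves a 62.8 kcal/mol reverse barrier in electronic energy at B3LYP-D3/TZVP in the gas phase (above the product as the data set optimised it on its own).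

Now the geometry. What does the four-membered arrangement look like? The forecaster pictured the alkynyl carbon as roughly bridging, with the breaking bond expected to be stretched beyond a single bond. The forecaster argued that the ring could close only once the carbonyl carbon has pyramidalised, so the oxygen was expected to sit short of a full bond but within bonding range.

The calculated saddle point has C4-C3 at 1.56 Å and C9-O6 at 2.32 Å and C9-C3 at 2.07 Å at the transition state. On the breaking bond: the forecast of 2.05 Å for C9-C3 came out 0.02 Å too short, which counts as a hit. On the oxygen closure: the forecast of 1.95 Å for C9-O6 came out 0.37 Å too short.

How far has each bond changed in this one picture? We need a convention for that: the bond orders are of Wiberg's kind, in the IAO basis and the charges are IAO charges, at B3LYP-D3(BJ)/def2-SVP on the data set's geometries. For the migrating carbon, C4-C3 stands at 78% of its change in bond order at the transition state, and C9-C3 stands at 78% of its change in bond order. For the oxygen, C9-O6 stands at 21% of its change in bond order. Comparing the two new bonds directly, the bond order of C9-O6 at the transition state, 0.26, is smaller than that of C4-C3, 0.80. The carbonyl bond appears as C4-O6 with a bond order of 1.31 at the transition state. The charges there are -0.59 e on O6 and 0.23 e on C9. Over all three, the three forming and breaking bonds have made 59% of their change in bond order on average, and the saddle point is central.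

The answer: a barrier of 115.5 kcal/mol in electronic energy at B3LYP-D3/TZVP in the gas phase (above the reactant as the data set optimised it on its own); C4-C3 at 1.56 Å and C9-O6 at 2.32 Å and C9-C3 at 2.07 Å at the transition state.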